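What does this bicyclic compound do as it loses carbon dioxide, and what barrier belongs to that step?

Look at what sits around the reacting atoms in the drawing: `C[C:4]1=[C:5](C=O)[C@@H:11]2[CH:8]=[CH:9][C@H:10]1[C:3](=O)[O:7]2>>O=[C:3]=[O:7].C[c:4]1[cH:10][cH:9][cH:8][cH:11][c:5]1C=O`. As drawn, from left to right, this step is a retro-Diels-Alder loss of carbon dioxide from the bicyclic adduct of a 2-pyrone and an alkyne. The bridgeheads are C10 and C11, each bearing one hydrogen, and three bridges join them. One bridge is the ester unit: C3 carries a carbonyl oxygen, is bonded to C10, and links through O7 to C11. Another is the pair C8 and C9, joined by a double bond, each with one hydrogen. The remaining bridge is the pair C4 and C5, also joined by a double bond: C4 stands on C10 and bears a methyl group, and C5 stands on C11 and bears a formyl group. Two bonds break, C10-C3 and C11-O7, and the ester bridge departs as carbon dioxide, in which O7-C3 rises to a double bond. The six remaining carbons form a benzene ring, with the methyl and formyl groups on the neighbouring ring atoms C4 and C5.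

Electronic energies in the gas phase, barriers from the reactant at its lowest located minimum; both levels on geometries from B3LYP-D3(BJ)/def2-SVP. Between B3LYP-D3(BJ)/def2-SVP and ωB97M-V/def2-TZVP this step's barrier moves by +5.0 kcal/mol: from 15.4 kcal/mol to 20.4 kcal/mol. The 357 steps of its class computed alike show +4.8 kcal/mol in the median for that change, eight of ten between +4.3 kcal/mol and +5.3 kcal/mol: this step lies inside that span. For a next step of this class computed alike, add the class's median to its barrier at B3LYP-D3(BJ)/def2-SVP and allow 0.5 kcal/mol either way for the barrier at ωB97M-V/def2-TZVP: in the class itself that held for eight of ten or more of the steps. Left as it stands, this step's 15.4 kcal/mol at B3LYP-D3(BJ)/def2-SVP lies 5.0 kcal/mol from its barrier at ωB97M-V/def2-TZVP; once the median is added the distance is 0.2 kcal/mol (the sum: 20.2 kcal/mol): within the allowance. This step is itself among the 357 steps counted.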